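What numbers can stand for the barrier of this step, and what does each of them count?

The step as drawn is `N(C)(C)CCN(C(=O)c1c(N)nc(N)[c:6](n1)[Cl:1])C.C1[NH:3]CCC1>>c1([c:6](nc(C(=O)N(CCN(C)C)C)c(N)n1)[NH+:3]1CCCC1)N.[Cl-:1]`. The ring of the substrate has six members, two of them nitrogen. On this ring C6 bears Cl1, with a ring nitrogen on one side and a ring carbon bearing an amino group on the other. The pyrrolidine is a ring of five members. Its nitrogen, N3, carries one hydrogen. Between the two sides C6-N3 forms and C6-Cl1 breaks. In the product N3 keeps that hydrogen and bears a positive charge, and Cl1 stands apart as chloride. The change drawn is an attack of a neutral amine on a heteroaryl carbon that carries chlorine.

How high does the saddle point lie, in which kind of energy, and counted from where? In what follows we use the setting: gas-phase electronic energy, with barriers measured from the separated molecules, where nothing else is named. Geometries and energies stem from a neural network potential named OrbMol v2. The computation gives a barrier of 25.9 kcal/mol, in electronic energy, above the separate molecules. The path started from a single initial conformer.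

What does a change in the kind of energy do to this figure? The treatment of low modes after Grimme gives each vibration an entropy between that of a harmonic oscillator and that of a free rotor, the softer the vibration the closer to the rotor, while zero-point energy and enthalpy stay harmonic. The barrier from the separate molecules goes up by 16.0 kcal/mol when free energy (low modes after Grimme, at 298 K and 1 atm) replaces electronic energy. The saddle point then shows a barrier of 41.9 kcal/mol, in free energy, above the isolated molecules.

Two zeros are open to a step with two partners. The second zero gives a barrier of 33.6 kcal/mol, in electronic energy, above the complex of both partners. The electronic barrier is 7.7 kcal/mol higher from the partners' complex than from the separate molecules. The same zero, with the other kind of energy, gives a barrier of 35.1 kcal/mol, in free energy, above the partners' complex.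

This step shows a -16.7 kcal/mol reaction energy, in electronic energy, between the path's two minima, where the products remain together as an ion pair (the zero here is the complex, not the separated molecules). The potential was built to copy ωB97M-V/def2-TZVPD. To match DFT on steps of this kind, the energy of the saddle point was lowered by three tenths of a kcal/mol.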